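`FC(F)[C:1]#[N+:6][S-:9].CN(C)C(=O)[C:8]#[N:2]`

Which bonds does this step have to make, and what does each molecule bring to them?

C1-N2 and S9-C8 are the two bonds to make in `FC(F)[C:1]#[N+:6][S-:9].CN(C)C(=O)[C:8]#[N:2]>>CN(C)C(=O)[c:8]1[s:9][n:6][c:1](C(F)F)[n:2]1`. As drawn, from left to right, this step is a 1,3-dipolar cycloaddition of a nitrile sulfide to a nitrile. The left side holds two molecules. The nitrile sulfide is a chain of three reacting atoms: C1 is triple-bonded to N6, and N6 is bonded to the terminal S9. Formal charges stand on that chain, plus on N6 and minus on S9. C1 carries a difluoromethyl group. The second molecule is a nitrile: C8 is triple-bonded to the terminal N2, and C8 carries the carbonyl carbon of a dimethylamide group. On the right side stands one molecule, and it carries no formal charges. It contains a five-membered ring of one sulfur, two nitrogens and two carbons. Going round it, the atoms are S9, N6, C1, N2 and C8. In this ring, C1-N2 joins the carbon of the nitrile sulfide to the nitrogen of the nitrile, and S9-C8 joins the sulfur to the nitrile carbon. No connection between two atoms is gone: C1-N6 and N2-C8 are triple on the left and stand in the ring as bonds that are no longer triple.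

One set of geometries, optimised at B3LYP-D3(BJ)/def2-SVP, serves both levels; electronic energies in the gas phase are used throughout; by reaction energy is meant the difference between the separate, relaxed molecules of the two sides. From B3LYP-D3(BJ)/def2-SVP to B3LYP-D3(BJ)/def2-TZVP this step's reaction energy goes from -61.9 kcal/mol to -58.5 kcal/mol; the shift is +3.4 kcal/mol. Among the 61 steps counted for this class, the shift has its median at +3.3 kcal/mol; +2.6 kcal/mol to +4.0 kcal/mol holds eight of ten; this step, one of those counted, lies inside that span. On a further step of the class, its reaction energy at B3LYP-D3(BJ)/def2-SVP plus 3.3 kcal/mol stands for the one at B3LYP-D3(BJ)/def2-TZVP, give or take 0.7 kcal/mol (how far that span reaches from its median); what the margin covers is the shift's spread among the counted steps, not the error of either level. Applied to this step, the rule turns -61.9 kcal/mol into -58.6 kcal/mol (plus 3.3 kcal/mol); the calculation at B3LYP-D3(BJ)/def2-TZVP has -58.5 kcal/mol, a gap of 0.1 kcal/mol, inside the margin.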